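What could the forecaster see, and what was hidden from it? It had the drawn reactant `C[NH:5][CH:9](O)[NH:1][CH2:8]C`, the two drawn products `[H]/[N:1]=[CH:9]\O` and `C[NH:5][CH2:8]C`, and the list of bonds that change. It had no geometry of the saddle point and no energy.

What do the drawings themselves say? In the reactant C9 carries a hydroxyl group and two nitrogen atoms, N5 and N1. N5 bears a methyl group, and N1 bears the ethyl group whose methylene carbon is C8. Between reactant and products, C8-N5 forms, C8-N1 breaks and C9-N5 breaks. C9-N1 rises to a double bond. The four reacting atoms, N5, C9, N1 and C8, make up a ring of four atoms at the transition state.

How did the forecaster reason toward a barrier? The forecaster pictured N5 reaching for C8 as a nucleophile while its own bond to C9 loosened. It reasoned that handing a saturated carbon across a ring of four atoms should be costly, because the carbon could not be approached from its back side while it was still bonded to N1. The forecaster thought that the orbitals would overlap poorly in such an arrangement. It reasoned that lone-pair donation from the hydroxyl group would help only slightly, and that the methyl group on N5 would not remove the geometric cost either. A high barrier was therefore expected.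

How did it reason toward the look of the transition state? The forecaster judged that bond making and bond breaking would be in balance, so it expected a central transition state. It expected C9-N5 to be stretched clearly beyond an ordinary single bond. It expected the new contact C8-N5 to be still long.

What geometry does the calculation give? The saddle point shows C8-N5 at 2.16 Å and C8-N1 at 2.37 Å and C9-N5 at 1.49 Å at the transition state.

How far has each bond changed in that one picture? A convention is needed here: charges are IAO charges and bond orders are Wiberg bond orders in the IAO basis, at B3LYP-D3(BJ)/def2-SVP on the data set's geometries. On the bond between the ethyl carbon and its old partner: C8-N1 has made 60% of its change in bond order at the transition state. On the new bond and on the bond that holds the two fragments: C8-N5 has made 38% of its change in bond order, and C9-N5 has made 11% of its change in bond order. The calculation also gives a C9-N1 bond order of 1.16. For the whole set, on average the three forming and breaking bonds stand at 36% of their change in bond order.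

How high is the saddle point? For the energies, the level is B3LYP-D3/TZVP in the gas phase and the energies are given in electronic energy, unless something else is named; a barrier is counted from the reactant as the data set optimised it on its own. The saddle point and the energies, at B3LYP-D3/TZVP, come from the RGD1 data set, which assigned the saddle point to this reaction with a trained classifier and reports no path followed from it at a DFT level; ours, on the data set's geometries, are the bond orders and charges, at B3LYP-D3(BJ)/def2-SVP. The calculation gives an 85.5 kcal/mol barrier in electronic energy at B3LYP-D3/TZVP in the gas phase (above the reactant as the data set optimised it on its own). For the two sides it gives a reaction energy of 12.7 kcal/mol in electronic energy at B3LYP-D3/TZVP in the gas phase (between the molecules of the two sides, each as the data set optimised it on its own). The way back has a reverse barrier of 72.8 kcal/mol in electronic energy at B3LYP-D3/TZVP in the gas phase (above the separate products, each as the data set optimised it on its own).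

What became of the forecast, item by item? On the barrier: the blind forecast of 52.0 kcal/mol for the barrier in electronic energy at B3LYP-D3/TZVP in the gas phase (above the reactant as the data set optimised it on its own) was 33.5 kcal/mol too low. On the new bond: the blind forecast of 2.15 Å for C8-N5 at the transition state was 0.01 Å too short, which counts as a hit. On the bond between C9 and N5: the forecast of 1.95 Å for C9-N5 was 0.46 Å too long. On the position of the saddle point: the blind forecast that the transition state would be central does not hold: the saddle point is early.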